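In the reaction `C[C@H:8](CC(N)=O)[OH:1]>>C[C:8](CC(N)=O)=[O:1].[H][H]`, C8 bears the hydroxyl oxygen O1 and the hydrogen H8, a methyl group and a methylene group sit next to it, and the methylene group leads on to a primary amide group. In this step a hydrogen-hydrogen bond forms, a carbon-hydrogen bond breaks, a hydrogen-oxygen bond breaks and a carbon-oxygen single bond becomes a double bond; the steps of its class, steps that start from one molecule, taken from two public data sets and computed anew, all share this pattern of bonds between the same elements. The sorting looks at the changing bonds and at which of them share an atom, at nothing beyond in the molecule; the members hold up to 9 non-hydrogen atoms. The reactant is a secondary alcohol whose stereocentre is C8, and every species as drawn is neutral. The two hydrogens that leave sit on neighbouring atoms of one molecule, H8 on carbon and H1 on oxygen, and that one molecule is the sole reactant of the step. C8-H8 breaks and O1-H1 breaks, and H8-H1 forms between the two departing hydrogens. At the saddle point the reacting atoms C8, H8, H1 and O1 form a ring of four atoms. C8-O1 rises to a double bond. The organic product is a ketone, in which C8 bears three substituents and has ceased to be a stereocentre, and O1 is bonded to C8 alone. Its methylene group now stands between the new ketone carbonyl group and the amide carbonyl group. The other product is dihydrogen. Gas phase, electronic energies, barriers from the minimum at the reactant end of the path; the geometries come from B3LYP-D3(BJ)/def2-SVP. 83.0 kcal/mol at B3LYP-D3(BJ)/def2-SVP, 85.5 kcal/mol at ωB97M-V/def2-TZVP: this step's barrier moves by +2.5 kcal/mol between the two. In its class, 106 steps computed alike, the same change comes to +2.6 kcal/mol in the median and to between +1.9 kcal/mol and +5.4 kcal/mol in eight of ten: this step lies inside that span. A median move of +2.6 kcal/mol is less than the scatter around it: the allowance counts for more than the median; take the barrier at B3LYP-D3(BJ)/def2-SVP of a next step computed alike and add the median of its class; the barrier at ωB97M-V/def2-TZVP should lie within 2.8 kcal/mol of that: of the steps counted, eight of ten or more bear that out. Two distances for this step: 2.5 kcal/mol between its barriers at B3LYP-D3(BJ)/def2-SVP and at ωB97M-V/def2-TZVP as they stand, 0.1 kcal/mol once the median is added (85.6 kcal/mol): the latter is within the allowance. This step is itself among the 106 steps counted.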